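Bonds to make and bonds that lose order, all by atom label, start from the reaction as drawn: `CC[C:6]#[N+:4][O-:2].CN(C)/[CH:1]=[CH:5]/C#N>>CC[C:6]1=[N:4][O:2][C@H:5](C#N)[C@H:1]1N(C)C`. The step drawn here, read from left to right, is a 1,3-dipolar cycloaddition of a nitrile oxide to an alkene.

The left-hand molecule is the nitrile oxide `CC[C:6]#[N+:4][O-:2]`. Its three reacting atoms are C6, N4 and O2. C6 is triple-bonded to N4, N4 carries the formal positive charge, and O2, singly bonded to N4, carries the formal negative charge. C6 bears an ethyl group and no hydrogen.

The other molecule is the alkene `CN(C)/[CH:1]=[CH:5]/C#N`, with its double bond between C1 and C5. Each of these two carbons bears one hydrogen. C1 also bears the dimethylamino group, attached through its nitrogen, and C5 bears the cyano group, attached through its carbon. These two groups are drawn trans across C1-C5. This molecule has no formal charges as drawn. The ethyl, dimethylamino and cyano groups are absent from the list of changing bonds: each stays on its carbon through the step.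

Two bonds form. C6-C1 joins the carbon of the nitrile oxide to the alkene carbon bearing the dimethylamino group. O2-C5 joins the oxygen of the nitrile oxide to the alkene carbon bearing the cyano group. No bond breaks outright. C6-N4 drops to a double bond, and C1-C5 drops to a single bond.

The product `CC[C:6]1=[N:4][O:2][C@H:5](C#N)[C@H:1]1N(C)C` has no formal charges and holds a new five-membered ring, with the oxygen and the nitrogen as neighbours in it. C6 now bears the ethyl group and its double bond to N4. C1 and C5 each keep one hydrogen and their own substituent, and both are drawn as defined stereocentres.

In this class two molecules meet at the saddle point; level, geometries and harmonic frequencies: B3LYP-D3(BJ)/def2-SVP; ideal gases, 298.15 K, 1 atm each; barriers count from the separated molecules. From electronic to Gibbs free energy a barrier adds three changes: zero-point energy, thermal enthalpy, and entropy times minus the temperature. 17.2 kcal/mol in electronic energy, 30.9 kcal/mol in free energy: a correction of +13.7 kcal/mol. Two molecules become one unit at the saddle point, so free motion turns into vibration: the entropy term alone comes to +13.8 kcal/mol. Four in five of 1,460 counted reactions of the class show a correction from +11.6 kcal/mol to +14.5 kcal/mol, median +13.2 kcal/mol; here it lies inside that range. Adding 13.2 kcal/mol to the electronic barrier of each of these reactions gave the one in free energy to within 1.6 kcal/mol in at least four cases in five: the margin to keep. Here: 30.4 kcal/mol by the sum, 30.9 kcal/mol by the calculation: 0.5 kcal/mol apart, inside the margin.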